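What sits on the reacting atoms? In `CS(=O)(=O)[N:1]=[N+:9]=[N-:6]` a methylsulfonyl group stands on N1, at one end of the nitrogen chain N1, N9, N6. N9 bears the formal positive charge and N6 the formal negative charge. In `C1CC1[CH:2]=[CH2:5]` a cyclopropyl ring stands on C2, and C5 is a bare methylene end.

Which bonds change? The step as drawn is `CS(=O)(=O)[N:1]=[N+:9]=[N-:6].C1CC1[CH:2]=[CH2:5]>>CS(=O)(=O)[N:1]1[N:9]=[N:6][CH2:5][C@H:2]1C1CC1`. Two bonds form: N1-C2 and N6-C5. C2-C5 drops to a single bond, and N1-N9 drops to a single bond. The drawn product holds a ring of five atoms: N1, N9, N6, C5 and C2. The step drawn here, read from left to right, is a 1,3-dipolar cycloaddition of an azide to an alkene.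

What should the step cost, and what should it pay? The forecaster reasoned that the sulfonyl group on N1 would withdraw electron density and lower the azide's accepting orbital. It reasoned that the cyclopropyl group on C2 would act as a mild donor and raise the alkene's donor orbital. The forecaster expected a narrower gap between those orbitals and a step somewhat easier than that of a plain alkyl azide with a bare terminal alkene. The forecaster reasoned that an electronic energy would leave entropy out, and that the barrier would reflect only the distortion of the two fragments and the onset of bonding. The forecaster expected the product to gain two sigma bonds for two pi bonds and the step to run clearly downhill.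

How high is the barrier, then? Unless the sentence names something else, read every energy as electronic energy at ωB97M-V/def2-TZVP on geometries from B3LYP-D3(BJ)/def2-SVP in the gas phase and every barrier as measured from the separated molecules. The calculation finds a barrier of 17.5 kcal/mol in electronic energy above the separated molecules at ωB97M-V/def2-TZVP//B3LYP-D3(BJ)/def2-SVP in the gas phase. The blind forecast of 19.0 kcal/mol for the barrier in electronic energy above the separated molecules at ωB97M-V/def2-TZVP//B3LYP-D3(BJ)/def2-SVP in the gas phase proved 1.5 kcal/mol too high, which counts as a hit.

Is that the only number this saddle point carries? The same geometries can be read at other levels. On the geometries optimised at B3LYP-D3(BJ)/def2-SVP, the saddle point's and those of the minima on both sides, the barrier in electronic energy above the separated molecules in the gas phase comes to 10.1 kcal/mol at B3LYP-D3(BJ)/def2-SVP, 16.2 kcal/mol at B3LYP/6-31G(d), 14.2 kcal/mol at B3LYP-D3(BJ)/def2-TZVP, 15.9 kcal/mol at M06-2X/6-311+G(d,p) and 17.5 kcal/mol at ωB97M-V/def2-TZVP. Each shift below is counted against the level of the geometry itself. Going from B3LYP-D3(BJ)/def2-SVP to B3LYP/6-31G(d)//B3LYP-D3(BJ)/def2-SVP, in electronic energy in the gas phase, raises the barrier, counted from the separated molecules, by 6.1 kcal/mol. Going from B3LYP-D3(BJ)/def2-SVP to B3LYP-D3(BJ)/def2-TZVP//B3LYP-D3(BJ)/def2-SVP, in electronic energy in the gas phase, raises the barrier, counted from the separated molecules, by 4.1 kcal/mol. Going from B3LYP-D3(BJ)/def2-SVP to M06-2X/6-311+G(d,p)//B3LYP-D3(BJ)/def2-SVP, in electronic energy in the gas phase, raises the barrier, counted from the separated molecules, by 5.8 kcal/mol.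

What does a surrounding medium do to the barrier? The barrier, counted from the separated molecules, moves by 0.9 kcal/mol on the way from the gas phase into a conductor-like polarizable continuum model of acetonitrile, at B3LYP-D3(BJ)/def2-SVP, in electronic energy: the two values count as about the same, and the barrier, counted from the separated molecules, moves by 0.5 kcal/mol on the way from the gas phase into the SMD (solvation model based on density) continuum model of acetonitrile, at B3LYP-D3(BJ)/def2-SVP, in electronic energy: the two values count as about the same. The barrier, counted from the separated molecules, moves by 0.6 kcal/mol on the way from the gas phase into a conductor-like polarizable continuum model of toluene, at B3LYP-D3(BJ)/def2-SVP, in electronic energy: the two values count as about the same, and the barrier, counted from the separated molecules, moves by 0.6 kcal/mol on the way from the gas phase into the SMD (solvation model based on density) continuum model of toluene, at B3LYP-D3(BJ)/def2-SVP, in electronic energy: the two values count as about the same.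

Where does the step lead? The path closes with a reaction energy of -25.5 kcal/mol in electronic energy between the minima at the two ends of the path at ωB97M-V/def2-TZVP//B3LYP-D3(BJ)/def2-SVP in the gas phase. Next comes a reaction energy of -19.7 kcal/mol in electronic energy between the minima at the two ends of the path at B3LYP-D3(BJ)/def2-SVP in the gas phase. The two sides also show a reaction energy of -31.1 kcal/mol in electronic energy between the separate, relaxed molecules of the two sides at ωB97M-V/def2-TZVP//B3LYP-D3(BJ)/def2-SVP in the gas phase. The blind forecast of -31.0 kcal/mol for the reaction energy in electronic energy between the separate, relaxed molecules of the two sides at ωB97M-V/def2-TZVP//B3LYP-D3(BJ)/def2-SVP in the gas phase proved 0.1 kcal/mol too high, which counts as a hit.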